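`[CH:6]#[N+:5][CH2-:8].C/[N:7]=[CH:2]/CCC#N`

Two bonds have to be made, C6-C2 and C8-N7, and none is drawn as broken in `[CH:6]#[N+:5][CH2-:8].C/[N:7]=[CH:2]/CCC#N>>C[N:7]1[CH2:8][N:5]=[CH:6][C@@H:2]1CCC#N`. The step drawn here, read from left to right, is a 1,3-dipolar cycloaddition of a nitrile ylide to an imine. The ylide `[CH:6]#[N+:5][CH2-:8]` carries a formal positive charge on N5 and a formal negative charge on the methylene carbon C8. Its other end, C6, bears one hydrogen and is joined to N5 by a triple bond. The atoms C6, N5 and C8 make up a three-atom unit, and both of its ends have to find a partner. The imine `C/[N:7]=[CH:2]/CCC#N` offers two atoms for this: N7, which bears a methyl group, and C2, which bears one hydrogen and a two-carbon chain ending in a cyano group. Nothing is drawn to change at the cyano group or at the methyl group.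

The new bond C6-C2 links the terminal carbon of the ylide to the imine carbon. The new bond C8-N7 links the methylene end to the imine nitrogen. C2-N7 drops to a single bond, and C6-N5 drops from a triple to a double bond. The product `C[N:7]1[CH2:8][N:5]=[CH:6][C@@H:2]1CCC#N` holds a five-membered ring, carries no formal charges, and has a stereocentre as drawn at C2.

Barriers are counted from the complex of the two partners; unless something else is named they are given in electronic energy, in the gas phase, at B3LYP-D3(BJ)/def2-SVP. Bond orders are Wiberg bond orders in the IAO basis. The atoms to watch are C6 and C2 in one pair, C8 and N7 in the other. In the calculation, at 3% of the stretch of the path in which the bonds change the electronic energy at B3LYP-D3(BJ)/def2-SVP in the gas phase is 7.0 kcal/mol above the complex of the two partners, with C6-C2 at 2.70 Å (bond order 0.07), C8-N7 at 2.73 Å (0.05). The path runs in one stage.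

Where does the transition state lie? The transition state comes at 40% of the stretch of the path in which the bonds change. How high is it? The calculation gives a barrier in electronic energy above the complex of the two partners at B3LYP-D3(BJ)/def2-SVP in the gas phase that comes to 11.8 kcal/mol. Beside it stands a barrier in electronic energy above the complex of the two partners at ωB97M-V/def2-TZVP//B3LYP-D3(BJ)/def2-SVP in the gas phase that comes to 12.3 kcal/mol. How far have the two forming bonds come at this saddle point? The two forming bonds have made 26% of their change in bond order at the transition state, on average: by that measure (under 40% early, over 60% late) it is early; where it lies on the way, in per cent of the stretch, is another measure.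

The same two pairs of atoms, C6 with C2 and C8 with N7, are the ones to read next. On the computed path, at 49% of the stretch of the path in which the bonds change the electronic energy at B3LYP-D3(BJ)/def2-SVP in the gas phase is 10.7 kcal/mol above the complex of the two partners, with C6-C2 at 2.21 Å (bond order 0.40), C8-N7 at 2.22 Å (0.36). At 49% of that stretch the path is not yet at its end: the energy there lies 64.1 kcal/mol above the minimum at the product end of the path. The step has a -53.4 kcal/mol reaction energy in electronic energy between the minima at the two ends of the path at B3LYP-D3(BJ)/def2-SVP in the gas phase.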